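`C[Si:2](C)(C)[C@H:5]1[CH:4]=[CH:9][CH:3]=[C:7]1C(=O)C(F)(F)F`

The bond to make is Si2-C4 and the bond to break is Si2-C5, in this reaction: `C[Si:2](C)(C)[C@H:5]1[CH:4]=[CH:9][CH:3]=[C:7]1C(=O)C(F)(F)F>>C[Si:2](C)(C)[C@@H:4]1[CH:5]=[C:7](C(=O)C(F)(F)F)[CH:3]=[CH:9]1`. As drawn, from left to right, this step is a [1,5]-sigmatropic shift of a silyl group around a cyclopentadiene ring.

Notes on the reactant, `C[Si:2](C)(C)[C@H:5]1[CH:4]=[CH:9][CH:3]=[C:7]1C(=O)C(F)(F)F`. Its ring has five carbons: going round, C5, C4, C9, C3 and C7, with C7 joined back to C5. C5 is the one saturated ring carbon. It bears a hydrogen and the trimethylsilyl group, attached through Si2, and Si2 carries three methyl groups. The ring neighbours of C5 are C4 and C7. The two ring double bonds are C4-C9 and C3-C7, and C9-C3 is the single bond between them. C4, C9 and C3 each bear one hydrogen. C7 bears no hydrogen: it carries the trifluoroacetyl group, whose carbonyl carbon is joined to the ring on one side and to a trifluoromethyl group on the other. Bonds inside the trimethylsilyl group and inside the trifluoroacetyl group stay as drawn on both sides.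

So silicon ends up on C4, the neighbour of C5 that bears a hydrogen, and C7 is left out of the new silicon bond. All four ring bonds between C5 and C4 by way of C7, C3 and C9 change in the same step: C4-C9 drops to a single bond, C3-C7 drops to a single bond, C5-C7 rises to a double bond and C9-C3 rises to a double bond.

The product, `C[Si:2](C)(C)[C@H:4]1[CH:9]=[CH:3][C:7](C(=O)C(F)(F)F)=[CH:5]1`, is again a cyclopentadiene, with C4 now its saturated ring carbon, bearing hydrogen and the trimethylsilyl group. C5 now bears only its hydrogen, and C7 keeps the trifluoroacetyl group.

Electronic energies in the gas phase, barriers from the reactant at its lowest located minimum; both levels on geometries from B3LYP-D3(BJ)/def2-SVP. This step's barrier reads 13.8 kcal/mol at B3LYP/def2-SVP and 13.5 kcal/mol at B3LYP-D3(BJ)/def2-SVP, a move by -0.3 kcal/mol. Of its class 212 steps are computed alike: for them that move has a median of -0.4 kcal/mol, and eight of ten lie between -1.1 kcal/mol and +0.4 kcal/mol: this step lies inside that span. The class's median move, -0.4 kcal/mol, is small: what counts on a next step of this class computed alike is the allowance: the barrier at B3LYP/def2-SVP with the median added came within 0.8 kcal/mol of the barrier at B3LYP-D3(BJ)/def2-SVP in eight of ten or more of these steps. For this step the sum is 13.4 kcal/mol and the barrier at B3LYP-D3(BJ)/def2-SVP 13.5 kcal/mol: 0.1 kcal/mol apart, within the allowance.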